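In `Cl[C:10]([CH:5]=[C:7]=[O:2])=[O:4].CC(C)(C)C[C:3](C)=[O:8]>>CC(C)(C)C[C@@:3]1(C)[O:4][C:10](Cl)=[CH:5][C:7](=[O:2])[O:8]1`, two bonds have to be made: O4-C3 and C7-O8. Other bonds change as drawn in the same step: C3-O8 drops to a single bond, O4-C10 drops to a single bond, C5-C7 drops to a single bond, and C10-C5 rises to a double bond. The product carries a six-membered ring. As drawn, from left to right, this step is a [4+2] cycloaddition of an alpha-oxoketene with a carbonyl compound to a 1,3-dioxin-4-one.

How high does the saddle point of this step stand? And when someone quotes the barrier, which number is meant: which kind of energy, and counted from which starting point?

A convention has to come in before any figure: unless something else is named, an energy here is an electronic energy at ωB97M-V/def2-TZVP on geometries from B3LYP-D3(BJ)/def2-SVP in the gas phase, and a barrier is counted from the separated molecules. On this convention the calculation finds a 2.3 kcal/mol barrier in electronic energy above the separated molecules at ωB97M-V/def2-TZVP//B3LYP-D3(BJ)/def2-SVP in the gas phase.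

The bare electronic energy is where the sequence of kinds begins. Zero-point energy is the vibrational energy that a molecule keeps even at absolute zero. With this term included, the saddle point carries a 4.6 kcal/mol barrier in electronic energy with zero-point energy above the separated molecules at ωB97M-V/def2-TZVP//B3LYP-D3(BJ)/def2-SVP in the gas phase. Seen as a shift, going from electronic energy to electronic energy with zero-point energy at B3LYP-D3(BJ)/def2-SVP in the gas phase raises the barrier, counted from the separated molecules, by 2.3 kcal/mol.

Enthalpy is the next kind, and here the step shows a 3.8 kcal/mol barrier in enthalpy above the separated molecules at ωB97M-V/def2-TZVP//B3LYP-D3(BJ)/def2-SVP in the gas phase. The harmonic free energy comes after it, with an 18.4 kcal/mol barrier in free energy (harmonic, 1 atm) above the separated molecules at ωB97M-V/def2-TZVP//B3LYP-D3(BJ)/def2-SVP in the gas phase. As a shift, going from electronic energy to free energy (harmonic, 1 atm) at B3LYP-D3(BJ)/def2-SVP in the gas phase raises the barrier, counted from the separated molecules, by 16.1 kcal/mol.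

Two choices inside the free energy remain. The treatment of the low modes is one of them, and it leads to a 19.1 kcal/mol barrier in free energy (low modes after Grimme, 1 atm) above the separated molecules at ωB97M-V/def2-TZVP//B3LYP-D3(BJ)/def2-SVP in the gas phase. The standard state is the other, and the harmonic treatment then stands at a 16.5 kcal/mol barrier in free energy (harmonic, 1 M) above the separated molecules at ωB97M-V/def2-TZVP//B3LYP-D3(BJ)/def2-SVP in the gas phase. Both choices made at once give a 17.2 kcal/mol barrier in free energy (low modes after Grimme, 1 M) above the separated molecules at ωB97M-V/def2-TZVP//B3LYP-D3(BJ)/def2-SVP in the gas phase.

From where, then, is the barrier counted? The two partners form a complex at the reactant end of the path, and that minimum is a starting point of its own. Counted from there, the saddle point lies at a 9.4 kcal/mol barrier in electronic energy above the complex of the two partners at ωB97M-V/def2-TZVP//B3LYP-D3(BJ)/def2-SVP in the gas phase. The free energy from the same minimum comes to a 13.1 kcal/mol barrier in free energy (harmonic, 1 M) above the complex of the two partners at ωB97M-V/def2-TZVP//B3LYP-D3(BJ)/def2-SVP in the gas phase.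

The distance between the two starting points needs a word of its own. Counted from the complex of the two partners the barrier in electronic energy at B3LYP-D3(BJ)/def2-SVP in the gas phase is 9.4 kcal/mol higher than counted from the separated molecules. The depth of the complex is no sharp number here: in a double-zeta basis close partners borrow each other's basis functions, and that lowers both the complex and the transition state by a few kcal/mol against the separated molecules.

The path ends at the product.

The step has a reaction energy in electronic energy between the minima at the two ends of the path at B3LYP-D3(BJ)/def2-SVP in the gas phase that comes to -6.9 kcal/mol.

The same step shows a reaction energy in electronic energy between the minima at the two ends of the path at ωB97M-V/def2-TZVP//B3LYP-D3(BJ)/def2-SVP in the gas phase that comes to -9.6 kcal/mol.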